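The bonds to be made and broken can be read off the labelled reaction, `N#Cc1ccc(-c2cc[c:8]([N:5]=[N+:9]=[N-:6])[n:7]c2)cc1>>N#Cc1ccc(-c2cc[c:8]3[n:5][n:9][n:6][n:7]3c2)cc1`: N7-N6 forms, and none of the drawn bonds breaks. Bond orders are Wiberg bond orders in the IAO basis. On that measure some bonds that stay also change: C8-N5 moves up in order and N9-N6 moves down, though the product's Kekulé form keeps N9-N6 double, with C8-N5 now double and N5-N9 and C8-N7 now single. As drawn, from left to right, this step is an azide-tetrazole ring closure.

The azide group stands on C8, and N7 is the ring atom next to C8. The chain runs from C8 through N5 and N9 to N6, the terminal nitrogen. As drawn, N9 bears the formal positive charge and N6 the formal negative charge; the product bears no formal charge on either. The product has a five-membered ring of four nitrogens and one carbon, fused to the six-membered ring that held the azide group. The cyano group and the benzene ring that carries it hold none of the labelled atoms.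

With the atoms named, the questions concern the path between the two ends. How many stages does it have? The path runs in one stage. Heights along it need a common footing: energies are given in electronic energy at B3LYP-D3(BJ)/def2-SVP in the gas phase, unless something else is named, and a barrier is counted from the minimum at the reactant end of the path.

The pair to look at is N7 and N6, the two atoms of the new bond. The same atom N6 also holds N9-N6, the bond that moves down in computed order, and N5 holds C8-N5 at the other end of the chain. 24% into the stretch of the path in which the bonds change, the electronic energy at B3LYP-D3(BJ)/def2-SVP in the gas phase stands at 19.0 kcal/mol above the minimum at the reactant end of the path; N7-N6 is 2.21 Å long (bond order 0.22).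

Where does the transition state lie? The transition state lies at 49% of the stretch of the path in which the bonds change. The climb comes out as a 21.0 kcal/mol barrier in electronic energy above the minimum at the reactant end of the path at B3LYP-D3(BJ)/def2-SVP in the gas phase, set beside a 20.5 kcal/mol barrier in electronic energy above the minimum at the reactant end of the path at ωB97M-V/def2-TZVP//B3LYP-D3(BJ)/def2-SVP in the gas phase. How far have the bond changes come at that transition state? Judged by how far the bond changes have come, the transition state is early. And at which point of the stretch has the new bond N7-N6 come to the middle of its change? N7-N6 reaches half of its change at 60% of the stretch of the path in which the bonds change.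

Next the eye returns to N7 and N6. 77% into the stretch of the path in which the bonds change, the electronic energy at B3LYP-D3(BJ)/def2-SVP in the gas phase stands at 16.2 kcal/mol above the minimum at the reactant end of the path; N7-N6 is 1.66 Å long (bond order 0.83). The point at 77% of that stretch is not the path's end: its energy stands 13.6 kcal/mol above the minimum at the product end of the path. The calculation gives a reaction energy of 2.6 kcal/mol in electronic energy between the minima at the two ends of the path at B3LYP-D3(BJ)/def2-SVP in the gas phase. This step's reaction energy is better taken from ωB97M-V/def2-TZVP, which on the same geometries gives -3.4 kcal/mol. In electronic energy the step is therefore downhill, not uphill.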